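In `[CH3:6][OH:3].C1CC([N:5]=[CH2:4])C1>>[CH2:6]=[O:3].C1CC([NH:5][CH3:4])C1`, the bonds to be made are H6-C4 and H3-N5, and those to be broken are H6-C6 and O3-H3. The step drawn here, read from left to right, is an uncatalysed transfer of two hydrogens from an alcohol to an imine. The alcohol `[CH3:6][OH:3]` is methanol: C6 bears H6 and two further hydrogens, and O3 bears H3. The imine `[CH2:4]=[N:5]C1CCC1` has a terminal methylene carbon, C4, doubly bonded to N5, and N5 carries a cyclobutyl group, a saturated four-membered carbon ring attached through one ring carbon. H3 passes from O3 to N5, and H6 passes from C6 to C4. C6-O3 rises to a double bond, which gives formaldehyde, `[CH2:6]=[O:3]`. C4-N5 drops to a single bond, which gives the secondary amine `[CH3:4][NH:5]C1CCC1`: C4 is now a methyl carbon with three hydrogens, and N5 is bonded to the former H3, C4 and the ring carbon. Each reaction energy is taken between the separate, relaxed molecules of the two sides; all energies are electronic energies in the gas phase; the two levels differ in how the energy is computed, not in the structures: the geometries are those of B3LYP-D3(BJ)/def2-SVP. The reaction energy of this step is -1.7 kcal/mol at M06-2X/def2-TZVP, -2.9 kcal/mol at ωB97M-V/def2-TZVP; the shift is -1.2 kcal/mol. Among the 168 steps counted for this class, the shift has a median of -1.2 kcal/mol, eight of ten from -1.6 kcal/mol to -0.9 kcal/mol; this step is among those counted and lies inside that span. On a further step of the class, take 1.2 kcal/mol off its reaction energy at M06-2X/def2-TZVP to estimate the one at ωB97M-V/def2-TZVP, allowing 0.4 kcal/mol, as far as that span reaches from the median; that margin is on the change of level alone. Worked on this step, -1.7 kcal/mol less 1.2 kcal/mol makes -2.9 kcal/mol: the value at ωB97M-V/def2-TZVP, to the tenth.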